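`CCC(=O)C[C:1](=[O:2])[CH2:7][SiH3:9]`

What sits on the reacting atoms? A silyl group, with three hydrogens on silicon, is bound to the methylene carbon C7, and C7 is joined to the carbonyl carbon C1, which carries O2. On its other side C1 bears a methylene that links it to a second ketone, with an ethyl group beyond that. The reaction as drawn is `CCC(=O)C[C:1](=[O:2])[CH2:7][SiH3:9]>>CCC(=O)C[C:1]([O:2][SiH3:9])=[CH2:7]`.

What changes on the way across?

The step drawn here, read from left to right, is a 1,3-shift of a silyl group from carbon to oxygen.

Si9-O2 forms and Si9-C7 breaks, while C7-C1 rises to a double bond and C1-O2 drops to a single bond.

What should this cost? The forecaster pictured one cyclic transition state with silicon bridging C7 and O2. The forecaster reasoned that O2 would attack silicon as the nucleophile. The forecaster reasoned that silicon would accept a fifth contact and that this tight geometry would cost it little. The hydrogens on silicon should keep it electrophilic and should ease the shift. The second ketone was expected to act as a spectator.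

What should the step release? The forecaster reasoned that the silicon-oxygen bond would be much stronger than the silicon-carbon bond. That gain should outweigh the cost of trading a carbonyl pi bond for an alkene pi bond. The isomer with the silicon-oxygen bond should lie below the starting ketone.

How high is the saddle point, then? Barriers are counted from the reactant at its lowest located minimum; unless something else is named they are given in electronic energy, in the gas phase, at ωB97M-V/def2-TZVP//B3LYP-D3(BJ)/def2-SVP. For the bare electronic energy the calculation arrives at a 29.7 kcal/mol barrier in electronic energy above the reactant at its lowest located minimum at ωB97M-V/def2-TZVP//B3LYP-D3(BJ)/def2-SVP in the gas phase. The blind forecast of 27.0 kcal/mol for the barrier in electronic energy above the reactant at its lowest located minimum at ωB97M-V/def2-TZVP//B3LYP-D3(BJ)/def2-SVP in the gas phase came out 2.7 kcal/mol too low.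

Does the kind of energy change that figure? Zero-point energy is the next term, and with it the step has a 28.9 kcal/mol barrier in electronic energy with zero-point energy above the reactant at its lowest located minimum at ωB97M-V/def2-TZVP//B3LYP-D3(BJ)/def2-SVP in the gas phase. Enthalpy gives a 28.5 kcal/mol barrier in enthalpy above the reactant at its lowest located minimum at ωB97M-V/def2-TZVP//B3LYP-D3(BJ)/def2-SVP in the gas phase. Free energy is next, and the step then carries a 29.1 kcal/mol barrier in free energy (harmonic, 1 atm) above the reactant at its lowest located minimum at ωB97M-V/def2-TZVP//B3LYP-D3(BJ)/def2-SVP in the gas phase. A different treatment of the low modes yields a 29.2 kcal/mol barrier in free energy (low modes after Grimme, 1 atm) above the reactant at its lowest located minimum at ωB97M-V/def2-TZVP//B3LYP-D3(BJ)/def2-SVP in the gas phase.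

The standard state of a free energy is the reference pressure or concentration at which every species is counted, and for dissolved species it is a concentration. The molar standard state gives a 29.1 kcal/mol barrier in free energy (harmonic, 1 M) above the reactant at its lowest located minimum at ωB97M-V/def2-TZVP//B3LYP-D3(BJ)/def2-SVP in the gas phase. With the low modes treated after Grimme, the molar state gives a 29.2 kcal/mol barrier in free energy (low modes after Grimme, 1 M) above the reactant at its lowest located minimum at ωB97M-V/def2-TZVP//B3LYP-D3(BJ)/def2-SVP in the gas phase.

From where is the climb counted? The minimum at the reactant end of the path is a second starting point, and from it the calculation has a 29.3 kcal/mol barrier in electronic energy above the minimum at the reactant end of the path at ωB97M-V/def2-TZVP//B3LYP-D3(BJ)/def2-SVP in the gas phase.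

Where does the step lead? The ends of the path show a -7.3 kcal/mol reaction energy in electronic energy between the minima at the two ends of the path at ωB97M-V/def2-TZVP//B3LYP-D3(BJ)/def2-SVP in the gas phase. The geometry calculation gives a -4.3 kcal/mol reaction energy in electronic energy between the minima at the two ends of the path at B3LYP-D3(BJ)/def2-SVP in the gas phase. The separate molecules show a -6.7 kcal/mol reaction energy in electronic energy between the separate, relaxed molecules of the two sides at ωB97M-V/def2-TZVP//B3LYP-D3(BJ)/def2-SVP in the gas phase. The blind forecast of -15.0 kcal/mol for the reaction energy in electronic energy between the separate, relaxed molecules of the two sides at ωB97M-V/def2-TZVP//B3LYP-D3(BJ)/def2-SVP in the gas phase came out 8.3 kcal/mol too low.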